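Question: how does the transfer of two hydrogen atoms from `NC=O` to the ketone `C=C(C)C(C)=O` run along its path, where does its transition state lie, and how high is its barrier?

Start with what the drawn structures show. In `C=C(C)[C:2](C)=[O:8]` the carbonyl carbon C2 bears a methyl group and an alkenyl carbon that itself carries a methyl group and a terminal methylene end; O8 is the carbonyl oxygen. In `O=[CH:6][NH2:9]` the carbon C6 carries H6, a carbonyl oxygen of its own, and the nitrogen N9, which carries H9 and one further hydrogen. The whole step is `C=C(C)[C:2](C)=[O:8].O=[CH:6][NH2:9]>>C=C(C)[CH:2](C)[OH:8].O=[C:6]=[NH:9]`. Two bonds form and two break. C2-H6 forms and O8-H9 forms. C6-H6 breaks and N9-H9 breaks. N9-C6 rises to a double bond, and C2-O8 drops to a single bond. The products are the alcohol `C=C(C)[CH:2](C)[OH:8]` and `[NH:9]=[C:6]=O`. At the transition state the reacting atoms C6, H6, C2, O8, H9 and N9 make up a ring of six atoms.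

What would one expect from these structures alone? The forecaster reasoned that the alkene next to C2 stabilises the ketone and that the methyl group on C2 makes this carbon a poorer taker of hydride. The forecaster thought that the bond from C6 to H6 is strong and nonpolar, so its cleavage should be costly. It reasoned that the amide part gives up stabilisation on the way to the cumulated product, and the barrier was therefore expected to be demanding. On timing, the forecaster argued that H9 is acidic and O8 basic, so O8-H9 should change before C6-H6. It thought that a partly protonated O8 would make C2 pull H6 across afterwards. The forecaster expected the transition state to be central. It also expected one continuous event with no intermediate plateau, so the path should run in one stage.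

Now follow the path from the reactant end. Two conventions come in here: energies are given in electronic energy at B3LYP-D3(BJ)/def2-SVP in the gas phase, unless something else is named, and a barrier is counted from the complex of the two partners; and the bond orders are of Wiberg's kind, in the IAO basis. Look at the two hydrogens while each still sits on its original atom: 24% into the stretch of the path in which the bonds change, the electronic energy at B3LYP-D3(BJ)/def2-SVP in the gas phase stands at 22.2 kcal/mol above the complex of the two partners; C2-H6 is 1.63 Å long (bond order 0.12), O8-H9 is 1.58 Å long (0.11), C6-H6 is 1.13 Å long (0.78), N9-H9 is 1.02 Å long (0.78).

Where on the path is the saddle point? In the calculation, the transition state lies at 47% of the stretch of the path in which the bonds change. On its position: the blind forecast that the transition state would be central holds: judged by how far the bond changes have come, the transition state is central. The top of the path corresponds to a 39.8 kcal/mol barrier in electronic energy above the complex of the two partners at B3LYP-D3(BJ)/def2-SVP in the gas phase, and a single-point energy on the same geometry yields a 46.4 kcal/mol barrier in electronic energy above the complex of the two partners at ωB97M-V/def2-TZVP//B3LYP-D3(BJ)/def2-SVP in the gas phase. As for the height, the blind forecast of 46.0 kcal/mol for the barrier in electronic energy above the complex of the two partners at B3LYP-D3(BJ)/def2-SVP in the gas phase lies 6.2 kcal/mol over the calculated value.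

Do the two forming bonds change together or one after the other? The computed bond orders show that along the path O8-H9 and C2-H6 change together. The blind forecast that O8-H9 would change before C6-H6 along the path stays open: the calculation does not settle it. Concerning the shape of the path, the forecast that the path would run in one stage holds: along the path the bonds change in one stage.

What remains is the product end, where the things to look at are the contacts of H6 with C6 and of H9 with N9, and the energy of the pair of products still lying side by side: 98% into the stretch of the path in which the bonds change, the electronic energy at B3LYP-D3(BJ)/def2-SVP in the gas phase stands at 20.1 kcal/mol above the complex of the two partners; C2-H6 is 1.10 Å long (bond order 0.88), O8-H9 is 0.98 Å long (0.77), C6-H6 is 1.88 Å long (0.04), N9-H9 is 1.76 Å long (0.10).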